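`Brc1ccc(-c2cc[n:4][c:2]([N:1]=[N+:5]=[N-:3])c2)cc1`

Groups first, straight off the drawing. C2 is a pyridine ring carbon bonded to the ring nitrogen N4, and it carries the azide group through N1. Along the azide, N1 is the nitrogen on the ring, N5 the central one and N3 the terminal one. As drawn, N5 has a formal plus charge and N3 a formal minus charge. N4 bears no substituent: its two neighbours are C2 and a ring carbon with a hydrogen. The other ring neighbour of C2 is also a carbon with a hydrogen, and the next ring atom along carries a phenyl ring with a bromine at the position opposite its link. That aryl-bearing carbon stands opposite N4 across the pyridine ring, and one carbon with a hydrogen separates it from C2.

The whole reaction, with labels: `Brc1ccc(-c2cc[n:4][c:2]([N:1]=[N+:5]=[N-:3])c2)cc1>>Brc1ccc(-c2cc[n:4]3[n:3][n:5][n:1][c:2]3c2)cc1`.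

As drawn, from left to right, this step is an azide-tetrazole ring closure.

Now the account, atom by atom. Reactant and product are isomers: nothing leaves and nothing comes in. One bond forms, N4-N3, between the ring nitrogen and the terminal azide nitrogen. No bond breaks as drawn. In the reactant, N4, C2, N1, N5 and N3 make up a chain with N4 and N3 as its ends, and N4-N3 closes that chain to a ring. In the product, N4 has three neighbours: C2, its ring carbon with a hydrogen, and N3. C2-N1, single in the azide as drawn, gains double-bond character. N5 and N3 stay bonded to each other, and the drawn structures show no break there.

The product has a five-membered ring of four nitrogens and one carbon, and this ring shares one bond with the six-membered ring. The formal charges of the azide are gone from the product as drawn. The bromine-bearing phenyl ring and the three hydrogens on the pyridine ring come through unchanged.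

Question for later me: how far has N4-N3 come at the saddle point of this step, and where does that stand among steps of its class?

A bond's progress is the share made of its change in Wiberg bond order from end to end of the path; the energies, electronic, in the gas phase, at B3LYP-D3(BJ)/def2-SVP, count from the minimum at the reactant end of the path.

20.7 kcal/mol up to the saddle point, +1.5 kcal/mol from end to end of the path.

The saddle point has N4-N3 at 1.98 Å (bond order 0.45).

The 382 steps of its class, computed alike, have a median of 36% for how far the forming bond has come at the saddle point, and eight of ten lie between 23% and 39%; here it is 37%: this step lies inside that span.

Up to a reaction energy of +0.9 kcal/mol, their median, these steps make up the half with the lower reaction energies, with saddle points at a median of 25%; the other half at 38%: in this class the bonds have come less far at the saddle points of the steps with the lower reaction energies; this step is of the half with the higher reaction energies.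

Its class beside two others computed alike, in the order of their median reaction energies; each gives that median and the median of how far the bonds have come at the saddle points: an allylboration of an aldehyde, 67 steps: -36.4 kcal/mol, 38%; a [2+2] cycloaddition of two ketenes to a cyclobutane-1,3-dione, 68 steps: -27.8 kcal/mol, 39%; this step's class, 382 steps: +0.9 kcal/mol, 36%. On the same geometries the more reliable ωB97M-V/def2-TZVP gives this step a reaction energy of -4.0 kcal/mol. In electronic energy the step is therefore downhill, not uphill. At ωB97M-V/def2-TZVP the median reaction energy for this step's class would be about -5 kcal/mol in place of +0.9 kcal/mol, so over half of the steps counted for it are downhill, not uphill.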